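`C[C:3]1=[C:10](Br)[C@@H:5]2[CH:8]=[CH:11][C@H:6]1[C:1](=O)[O:7]2`

Find C6-C1 and C5-O7 in this reaction; these two bonds have to break: `C[C:3]1=[C:10](Br)[C@@H:5]2[CH:8]=[CH:11][C@H:6]1[C:1](=O)[O:7]2>>O=[C:1]=[O:7].C[c:3]1[cH:6][cH:11][cH:8][cH:5][c:10]1Br`. As drawn, from left to right, this step is a retro-Diels-Alder loss of carbon dioxide from the bicyclic adduct of a 2-pyrone and an alkyne. What are you looking at on the left? The reactant is a bicycle: a six-membered carbon ring spanned by a two-atom lactone bridge. Which atoms anchor that bridge? C6 holds it through C1, and C5 holds it through O7; each of these two ring carbons carries one hydrogen. C1 bears a carbonyl oxygen as well. On C3 you find a methyl group and on C10 a bromine atom, and the drawing has a double bond C3-C10 and a second one, C11-C8. What stands on the right? Two molecules: carbon dioxide, made of C1, O7 and the carbonyl oxygen, and a bromotoluene, whose benzene ring is the former carbon ring. Is any connection between atoms new? None: the right side has no bond between atoms that were apart on the left. What is new lies in bonds already there. O7-C1 rises to a double bond. C6-C11, C6-C3, C8-C5 and C5-C10 gain double-bond character, and C11-C8 and C3-C10, drawn double on the left, are now bonds of the benzene ring. Geometries, harmonic frequencies and energies are all computed at B3LYP-D3(BJ)/def2-SVP in the gas phase; in this class one molecule becomes two; both reaction energies are differences between the separate, relaxed molecules of the two sides, product side less reactant side; 298.15 K, every species an ideal gas at 1 atm. In electronic energy the reaction energy is -47.1 kcal/mol, in free energy -60.5 kcal/mol: this step's correction comes to -13.4 kcal/mol. One molecule ends as two, so vibration has turned into free motion: the entropy term alone comes to -12.2 kcal/mol; the remaining -1.2 kcal/mol of the correction comes from zero-point energy and thermal enthalpy. Across all classes, over 8,144 computed steps in which one molecule becomes two (none larger than 24 non-hydrogen atoms), around a median of -15.1 kcal/mol, four in five of the corrections lie from -17.1 kcal/mol to -13.3 kcal/mol; without a class to go by, the estimate is the electronic reaction energy less 15.1 kcal/mol, give or take 2.0 kcal/mol. The margin is too narrow for some kinds of splitting, though, which take off about 18 kcal/mol. Set apart as this class, 367 counted steps show a median correction of -13.5 kcal/mol, with -14.4 kcal/mol to -12.9 kcal/mol for four in five; this step's own correction lies inside that range. With the class known, take 13.5 kcal/mol off a further step's electronic reaction energy to get the one in free energy, with a margin of 0.9 kcal/mol, that range's farthest reach from its median; the two margins come from how far the corrections scatter; the error of the level itself is in neither. Worked on this step, the rule by the count of molecules gives -62.2 kcal/mol; computed: -60.5 kcal/mol; 1.7 kcal/mol apart, inside the count's margin of 2.0 kcal/mol. The class's rule on this step: -47.1 kcal/mol less 13.5 kcal/mol gives -60.6 kcal/mol, 0.1 kcal/mol from the computed -60.5 kcal/mol, inside the class's margin of 0.9 kcal/mol; here the class's rule comes nearer.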